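`C[c:10]1[n:6][cH:8][cH:7][n:9][n:4]1.CO/[CH:3]=[CH:2]/[N+](=O)[O-]>>CO[C@@H:3]1[C@H:7]2[CH:8]=[N:6][C@:10](C)([N:4]=[N:9]2)[C@H:2]1[N+](=O)[O-]`

`C[c:10]1[n:6][cH:8][cH:7][n:9][n:4]1.CC/[CH:3]=[CH:2]/[N+](=O)[O-]>>CC[C@H:3]1[C@@H:7]2[CH:8]=[N:6][C@@:10](C)([N:4]=[N:9]2)[C@@H:2]1[N+](=O)[O-]`

The two reactions shown share their class: either one, taken from left to right as drawn, is a Diels-Alder reaction of an azine with an alkene or allene.

The same ring stands on the left-hand side of both the methoxy member and the ethyl member: six atoms, C10, N6, C8, C7, N9 and N4, with a methyl group on C10. Beside it stands an alkene with a nitro group on C2, its double bond being C2-C3. The right-hand side of each reaction is one bicyclic molecule, with C7 and C10 as bridgeheads and three bridges of two atoms each: N4-N9, N6-C8 and C2-C3. Two bonds form, C10-C2 and C7-C3, and the left-hand side has neither of them. C2-C3 drops to a single bond, and the alkene double bond is gone. Within the six-atom ring, the right-hand side has double bonds at N4-N9 and N6-C8 and single bonds at C10-N4, N9-C7, C10-N6 and C8-C7. The one group that is changed stands on C3: a methoxy group, bound through its oxygen, in the methoxy member, and an ethyl group, bound through its methylene carbon, in the ethyl member. C3 is itself an atom whose bonds change. On the left-hand side it carries the group at one end of the double bond to C2; on the right-hand side it carries the group and has single bonds to C2 and C7.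

The four reaction energies are computed at B3LYP-D3(BJ)/def2-SVP for the gas phase; either member's reaction energy is a difference between the separate, relaxed molecules of the two sides: right-hand side less left-hand side; the four numbers rest on the structures optimised at B3LYP-D3(BJ)/def2-SVP, on which the harmonic frequencies are computed at the same level; a difference of 1.0 kcal/mol or less is too close to call; above that, the lower reaction energy is the more negative or less positive one; in the zero-point-corrected energy each molecule's electronic energy is raised by the zero-point energy of its harmonic vibrations. The reaction energies in electronic energy are -5.3 kcal/mol (the methoxy member) and -12.2 kcal/mol (the ethyl member): a difference of 6.9 kcal/mol, and the ethyl member lies lower. For the reaction energy in the zero-point-corrected energy the calculation returns -2.2 kcal/mol for the methoxy member and -8.2 kcal/mol for the ethyl member, so that the ethyl member lies 6.0 kcal/mol lower. Run the ethyl member's reaction forwards and the methoxy member's backwards, on paper: the energy of that exchange is the ethyl member's reaction energy less the methoxy member's. The step from electronic energy to the zero-point-corrected energy changes the reaction energy of the methoxy member by +3.1 kcal/mol and that of the ethyl member by +4.0 kcal/mol; the difference between the two changes by 0.9 kcal/mol, from -6.9 kcal/mol to -6.0 kcal/mol. Within the class (319 counted pairs from 277 reactions), a pair's difference changes by a median of 0.3 kcal/mol, against 4.3 kcal/mol for a reaction energy alone, both as sizes; in eight pairs out of ten the change is 0.6 kcal/mol or less; of 233 pairs with a lower member in electronic energy, that member is still the lower in the zero-point-corrected energy in 214, the other one in none, and the call is too close in 19; this pair is one of the pairs counted for the class. Looking ahead to the next pair of this class, the difference in electronic energy serves as the estimate in the zero-point-corrected energy, to within 0.6 kcal/mol eight times out of ten; the ranking is kept in 214 of 233 ranked pairs; for a single reaction energy the median shift is 4.3 kcal/mol: at least twice a difference's 0.3 kcal/mol; agreement between the two settings is counted; the accuracy of the harmonic treatment is a separate matter. Held against that rule, this pair's difference changes by 0.9 kcal/mol, outside the rule's 0.6 kcal/mol; in electronic energy as in the zero-point-corrected energy, the lower reaction energy belongs to the ethyl member.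

How often such an estimate holds was counted on some computed cases of the class; for further cases it may hold less often.

With the geometries unchanged, a better level, ωB97M-V/def2-TZVP, gives electronic reaction energies of -10.9 kcal/mol for the methoxy member and -16.3 kcal/mol for the ethyl member.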